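`C/[C:7](C(=[OH+])[CH:8]=[CH2:1])=[CH:9]\C(F)(F)F`

Start with the bonds that have to change, C1-C9, C1-C8 and C7-C9, and read them off the reaction as drawn: `C/[C:7](C(=[OH+])[CH:8]=[CH2:1])=[CH:9]\C(F)(F)F>>C[C:7]1=C(O)[CH+:8][CH2:1][C@@H:9]1C(F)(F)F`. As drawn, from left to right, this step is a Nazarov cyclisation.

What is the reactant? It is a cation, a ketone protonated at oxygen, and the positive charge is drawn on that oxygen. The carbon that bears this oxygen has no label, and you should keep your eye on it all the same, because it links two arms. On one side stands C8, a carbon with one hydrogen, double-bonded to C1, and C1 is a methylene end with two hydrogens. On the other side stands C7, which bears a methyl group and is double-bonded to C9. What sits at C9? One hydrogen and the trifluoromethyl group. Count along the chain from C1 through C8, the unlabelled carbon and C7 to C9, and you have five carbons, with C1 and C9 at its two ends. So one end carries nothing but hydrogens, and the other carries the trifluoromethyl group.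

What happens to the bonds? The two ends join: C1-C9 forms as a new bond. C1-C8 drops to a single bond. C7-C9 drops to a single bond.

And what is new in the product? It has a five-membered carbon ring. The unlabelled carbon now bears a hydroxyl group and is double-bonded to C7. The positive charge is now drawn on C8, and C9 is a stereocentre as drawn.

Gas phase, electronic energies, barriers from the reactant at its lowest located minimum; the geometries come from B3LYP-D3(BJ)/def2-SVP. This step's barrier reads 15.1 kcal/mol at M06-2X/def2-TZVP and 14.4 kcal/mol at ωB97M-V/def2-TZVP, a move by -0.7 kcal/mol. Among the 73 steps of its class computed alike the median move is -0.7 kcal/mol; between -1.6 kcal/mol and -0.3 kcal/mol lie eight of ten: this step lies inside that span. The barrier at M06-2X/def2-TZVP with the class's median added came within 0.9 kcal/mol of the barrier at ωB97M-V/def2-TZVP in eight of ten or more of these steps: allow for as much on a next step of the class. For this step too the sum came within the allowance: 14.4 kcal/mol, 0.0 kcal/mol from its barrier at ωB97M-V/def2-TZVP; taken as it is, the barrier at M06-2X/def2-TZVP misses that at ωB97M-V/def2-TZVP by 0.7 kcal/mol; this step is one of the 73 steps counted.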